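Look at the reactant `O[NH:7][C:5](=[O:8])[CH:4]1[O:9][CH2:2]1` and ask what sits around C4. It is one corner of a three-membered ring whose other members are O9 and the methylene carbon C2. Outside the ring C4 carries the carbonyl carbon C5, which holds O8 and the nitrogen N7, and N7 in turn bears a hydroxyl group. The products are `O[NH:7][CH:4]=[C:5]=[O:8]` and `[O:9]=[CH2:2]`.

Which bonds must go? C4-C2 breaks and C4-O9 breaks, so C2 and O9 leave as one small molecule. N7-C5 breaks as well. One new bond, C4-N7, forms, so the nitrogen moves from the carbonyl carbon to its neighbour.

What would you expect from the drawing alone? A forecaster who saw only the structures pictured a ring fragmentation that would bare a carbene-like centre at C4. The forecaster thought that the neighbouring carbonyl would help this carbon along, but it reasoned that a divalent carbon should still be costly, so the barrier was expected to be high. The forecaster reasoned that the lone pair on N7 would reach toward C4 while its bond to C5 was still intact, so C4-N7 should change before N7-C5. The forecaster assigned the saddle point to the ring fragmentation with both ring bonds stretched, and so it expected a late transition state. The nitrogen shift was expected to come behind the saddle with no intermediate, so the path should run in two stages through one transition state.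

Now walk the path with me. Two conventions come along. As for energies, barriers are counted from the minimum at the reactant end of the path; unless something else is named they are given in electronic energy, in the gas phase, at B3LYP-D3(BJ)/def2-SVP. As for the bonds, by bond order is meant the Wiberg bond order in the IAO basis.

Take a point on the way up and look at the ring bonds of C4 and at the distance from N7 to C4: at 25% of the stretch of the path in which the bonds change the electronic energy at B3LYP-D3(BJ)/def2-SVP in the gas phase is 20.1 kcal/mol above the minimum at the reactant end of the path, with C4-N7 at 2.40 Å (bond order 0.02), N7-C5 at 1.46 Å (0.94), C4-C2 at 1.48 Å (0.96), C4-O9 at 1.41 Å (0.94).

How high is the top? At the saddle point the calculation gives a barrier in electronic energy above the minimum at the reactant end of the path at B3LYP-D3(BJ)/def2-SVP in the gas phase that comes to 77.7 kcal/mol. A single-point energy on the same geometry yields a barrier in electronic energy above the minimum at the reactant end of the path at ωB97M-V/def2-TZVP//B3LYP-D3(BJ)/def2-SVP in the gas phase that comes to 81.9 kcal/mol. On the height, the blind forecast of 55.0 kcal/mol for the barrier in electronic energy above the minimum at the reactant end of the path at B3LYP-D3(BJ)/def2-SVP in the gas phase was 22.7 kcal/mol too low.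

Where on the path does that top stand? The transition state lies at 65% of the stretch of the path in which the bonds change. The blind forecast that the transition state would be late does not hold: judged by how far the bond changes have come, the transition state is central.

Do the four bonds move as one? For the new bond to nitrogen and the ring's carbon-carbon bond the computed answer is that along the path C4-N7 and C4-C2 change together. For the ring's carbon-oxygen bond and the old bond of the nitrogen, along the path C4-O9 changes before N7-C5. And the two bonds of the nitrogen itself? The blind forecast that C4-N7 would change before N7-C5 along the path stays open: the calculation does not settle it.

Next, the form of the path as a whole: the forecast that the path would run in two stages holds: the path runs in two stages through a single transition state, with no minimum between them.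

Go on to the far end of the stretch and look at the same four bonds once again, above all at how N7 now stands to C4 and to C5: at 100% of the stretch of the path in which the bonds change the electronic energy at B3LYP-D3(BJ)/def2-SVP in the gas phase is 42.5 kcal/mol above the minimum at the reactant end of the path, with C4-N7 at 1.41 Å (bond order 1.01), N7-C5 at 2.02 Å (0.18), C4-C2 at 2.68 Å (0.05), C4-O9 at 2.89 Å (0.02).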